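`C[C:7]1=[C:6](c2ccc(C#N)cc2)[CH2:9][C:4](=[O:1])[CH2:8]1`

Notes to self on this one. The ring has five atoms. C4 carries the carbonyl oxygen O1 and sits between two methylene carbons, C9 and C8. C9 is joined to C6, which bears the cyanophenyl group. C8 is joined to C7, which bears the methyl group. C6 and C7 share the ring double bond.

The reaction as drawn: `C[C:7]1=[C:6](c2ccc(C#N)cc2)[CH2:9][C:4](=[O:1])[CH2:8]1>>C[C:7]([C:6](c1ccc(C#N)cc1)=[CH2:9])=[CH2:8].[C-:4]#[O+:1]`.

The step drawn here, read from left to right, is a cheletropic loss of carbon monoxide from a cyclic ketone to a diene.

Two bonds break, C9-C4 and C8-C4, and C4 leaves with O1 as carbon monoxide. C9-C6 and C7-C8 rise to double bonds, C4-O1 rises to a triple bond, and C6-C7 drops to a single bond.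

From the structures one would expect a single continuous stage with one transition state. The forecaster reasoned that cleaving only one bond would leave a high-energy diradical with nothing to gain before the second bond went too. The forecaster judged the barrier to be intrinsically high, since two sigma bonds would be given up for pi bonds. The methyl and cyanophenyl groups should trim it somewhat by conjugating with the nascent diene, but not dramatically. The forecaster expected C9-C4 to lengthen ahead of C8-C4 by a moderate margin, taking the aryl group on C6 to be the better sink for developing electron density or spin, a premise that is probably mistaken here, since breaking C9-C4 first leaves that group on the middle carbon of an allyl unit, where it can take up little of either. The forecaster reasoned that an uphill step should put the transition state past the midpoint in bond stretching. Partial retention of both bonds at the saddle should keep it from being truly late, and the forecaster judged it central.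

Now the path. The level is B3LYP-D3(BJ)/def2-SVP in the gas phase and the energies are given in electronic energy, unless something else is named; a barrier is counted from the minimum at the reactant end of the path. Charges are IAO charges and bond orders are Wiberg bond orders in the IAO basis.

On C4, look at its two ring bonds: at 3% of the stretch of the path in which the bonds change the electronic energy at B3LYP-D3(BJ)/def2-SVP in the gas phase is 19.8 kcal/mol above the minimum at the reactant end of the path, with C9-C4 at 1.57 Å (bond order 0.92), C8-C4 at 1.62 Å (0.89).

Where does the transition state lie? The transition state lies at 52% of the stretch of the path in which the bonds change. The blind forecast that the transition state would be central holds: judged by how far the bond changes have come, the transition state is central.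

The climb comes out as a 55.8 kcal/mol barrier in electronic energy above the minimum at the reactant end of the path at B3LYP-D3(BJ)/def2-SVP in the gas phase. Beside that stands a 57.3 kcal/mol barrier in electronic energy above the minimum at the reactant end of the path at ωB97M-V/def2-TZVP//B3LYP-D3(BJ)/def2-SVP in the gas phase. On the height of the climb, the blind forecast of 45.0 kcal/mol for the barrier in electronic energy above the minimum at the reactant end of the path at B3LYP-D3(BJ)/def2-SVP in the gas phase was 10.8 kcal/mol too low.

Do C9-C4 and C8-C4 change together or one after the other? C9-C4 is half changed at 49% of the stretch of the path in which the bonds change. C8-C4 is half changed at 45% of that stretch. The blind forecast that C9-C4 would change before C8-C4 along the path stays open: the calculation does not settle it.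

As for the shape of the profile, the forecast that the path would run in one stage holds: the path has a single stage.

Next, C4 and its neighbours C9 and C8 once more: at 100% of the stretch of the path in which the bonds change the electronic energy at B3LYP-D3(BJ)/def2-SVP in the gas phase is 39.5 kcal/mol above the minimum at the reactant end of the path, with C9-C4 at 2.66 Å (bond order 0.06), C8-C4 at 2.70 Å (0.05).

At 100% of that stretch the path is not yet at its end: the energy there lies 9.1 kcal/mol above the minimum at the product end of the path. The calculation gives a reaction energy in electronic energy between the minima at the two ends of the path at B3LYP-D3(BJ)/def2-SVP in the gas phase that comes to 30.4 kcal/mol. With the geometries unchanged, a better level, ωB97M-V/def2-TZVP, gives this step a reaction energy of +25.3 kcal/mol.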